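In `C1C[C:9](=[CH2:6])[C:5]1=[CH2:3].CC[C:1](C)=[S:2]>>CC[C@@:1]1(C)[CH2:3][C:5]2=[C:9](CC2)[CH2:6][S:2]1`, the bonds to be made are C3-C1 and C6-S2. The step drawn here, read from left to right, is a hetero-Diels-Alder reaction of a diene with a thiocarbonyl compound. The diene `[CH2:3]=[C:5]1CC[C:9]1=[CH2:6]` is a four-membered carbocycle in which the adjacent ring atoms C5 and C9 each carry an exocyclic methylene group, C3 on C5 and C6 on C9; two ring methylene groups complete the ring. Its partner `CC[C:1](C)=[S:2]` has a thiocarbonyl carbon C1 that bears a methyl group and an ethyl group and is doubly bonded to S2. The product `CC[C@@:1]1(C)[CH2:3][C:5]2=[C:9](CC2)[CH2:6][S:2]1` is a bicycle: C1, C3, C5, C9, C6 and S2 make up a six-membered ring, with S2 as its one heteroatom, fused at C5 and C9 to a four-membered carbocycle. C3-C5, C9-C6 and C1-S2 each drop to a single bond, and C5-C9 rises to a double bond, the one double bond of the product. C3 and C6 are methylene groups of the new ring, C3 between C1 and C5, C6 between C9 and S2. C1 is a stereocentre bearing S2, C3, the methyl group and the ethyl group, and the product is drawn as one enantiomer. Both levels are run on one set of geometries, from B3LYP-D3(BJ)/def2-SVP; all energies are electronic energies in the gas phase; by reaction energy is meant the difference between the separate, relaxed molecules of the two sides. The reaction energy of this step is -37.5 kcal/mol at B3LYP-D3(BJ)/def2-SVP, -31.4 kcal/mol at B3LYP-D3(BJ)/def2-TZVP: a shift of +6.1 kcal/mol. Among the 160 steps counted for this class, the shift has its median at +5.4 kcal/mol; +4.4 kcal/mol to +6.3 kcal/mol holds eight of ten; this step, not one of those counted, lies inside that span. As to a further step of the class, add 5.4 kcal/mol to its reaction energy at B3LYP-D3(BJ)/def2-SVP to estimate the one at B3LYP-D3(BJ)/def2-TZVP; 1.0 kcal/mol is the margin, as far as that span reaches from the median; such a margin covers the move from one level to the other and says nothing of the error left at the second. Worked on this step, -37.5 kcal/mol plus 5.4 kcal/mol makes -32.1 kcal/mol; the calculation at B3LYP-D3(BJ)/def2-TZVP has -31.4 kcal/mol, a gap of 0.7 kcal/mol, inside the margin; taken over unchanged, the value at B3LYP-D3(BJ)/def2-SVP would lie 6.1 kcal/mol from the one at B3LYP-D3(BJ)/def2-TZVP. This step's reaction energy is better taken from ωB97M-V/def2-TZVP, which on the same geometries gives -40.1 kcal/mol.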